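Let us start with the groups that sit on or next to the reacting atoms in `C[C:2]1=[CH:7]CC[CH:3]=[CH:8]1.FC(F)[CH:5]=[O:1]>>C[C:2]1=[CH:8][C@@H:3]2CC[C@H:7]1[O:1][C@H:5]2C(F)F`. C5 carries a hydrogen and the difluoromethyl group, and O1 is bonded to C5 alone. On the six-membered ring, C3 and C7 each carry a hydrogen and each is joined to a methylene carbon. The methyl group stands on C2, right next to C7, while C8, next to C3, carries a hydrogen.

The step drawn here, read from left to right, is a hetero-Diels-Alder reaction of a diene with a heterodienophile.

Reading the two sides of the board, C3-C5 forms and C7-O1 forms. C5-O1 drops to a single bond, C2-C7 and C3-C8 each drop to a single bond, and C8-C2 rises to a double bond. In the product, O1 and C5 bridge C7 and C3, and the methyl group still stands on C2.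

At the saddle point the reacting atoms form a ring of six atoms, and the shape is exo. That saddle point and the minima on both sides were optimised at B3LYP-D3(BJ)/def2-SVP, and every other level we take up today is a single point on those geometries.

So we have three questions for the board. How high is the barrier at the level of the geometries? How far does that number differ when we change the basis set? And how far when we change the functional?

The setting, unless another is named: electronic energy, B3LYP-D3(BJ)/def2-SVP, the gas phase, with a barrier measured from the separated molecules. We begin with a barrier that comes to 13.5 kcal/mol in electronic energy above the separated molecules at B3LYP-D3(BJ)/def2-SVP in the gas phase. For the step as a whole, the calculation has a -27.6 kcal/mol reaction energy in electronic energy between the separate, relaxed molecules of the two sides at B3LYP-D3(BJ)/def2-SVP in the gas phase.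

Now we hold the functional and change the basis set. On those same geometries we arrive at a barrier that comes to 18.2 kcal/mol in electronic energy above the separated molecules at B3LYP-D3(BJ)/def2-TZVP//B3LYP-D3(BJ)/def2-SVP in the gas phase. The step as a whole comes out with a -18.7 kcal/mol reaction energy in electronic energy between the separate, relaxed molecules of the two sides at B3LYP-D3(BJ)/def2-TZVP//B3LYP-D3(BJ)/def2-SVP in the gas phase. Set against the geometry's own level, from B3LYP-D3(BJ)/def2-SVP to B3LYP-D3(BJ)/def2-TZVP//B3LYP-D3(BJ)/def2-SVP the barrier, counted from the separated molecules, rises by 4.7 kcal/mol; both barriers are in electronic energy in the gas phase.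

Next we go back to the original basis set and change the functional. Here we find a barrier that comes to 12.0 kcal/mol in electronic energy above the separated molecules at PBE0-D3(BJ)/def2-SVP//B3LYP-D3(BJ)/def2-SVP in the gas phase. For the step as a whole, we write down a -36.1 kcal/mol reaction energy in electronic energy between the separate, relaxed molecules of the two sides at PBE0-D3(BJ)/def2-SVP//B3LYP-D3(BJ)/def2-SVP in the gas phase. Against the geometry's own level again, from B3LYP-D3(BJ)/def2-SVP to PBE0-D3(BJ)/def2-SVP//B3LYP-D3(BJ)/def2-SVP the barrier, counted from the separated molecules, falls by 1.5 kcal/mol; both barriers are in electronic energy in the gas phase. Outside that comparison, ωB97M-V/def2-TZVP, which benchmarks usually find more accurate, gives this step a barrier of 20.1 kcal/mol and a reaction energy of -27.5 kcal/mol on the same geometries.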